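`CC(C)=[C:6]=[O:2].[H]/N=[CH:8]\[NH2:7]`

Start with what hangs on the atoms that matter. In the ketene, C6 carries no hydrogen; it is double-bonded to O2 and to a carbon that bears two methyl groups. Formamidine has a single carbon, C8, and it holds H8, an imine nitrogen with a hydrogen of its own, and N7, an amino nitrogen that carries H7 and one further hydrogen. The step as drawn is `CC(C)=[C:6]=[O:2].[H]/N=[CH:8]\[NH2:7]>>CC(C)=[CH:6][OH:2].N=[C:8]=[NH:7]`. In this step, as in every member of its class, a carbon-hydrogen bond forms, a hydrogen-oxygen bond forms, a carbon-hydrogen bond breaks, a hydrogen-nitrogen bond breaks, a carbon-nitrogen single bond becomes a double bond and a carbon-oxygen double bond becomes a single bond; the members are steps that start from two molecules, all from a public data set and recomputed here. The sorting looks at the changing bonds and at which of them share an atom, at nothing beyond in the molecules; the members hold up to 9 non-hydrogen atoms. Two hydrogens cross from formamidine to the ketene. H8 goes from carbon to carbon: C8-H8 breaks and C6-H8 forms. H7 goes from nitrogen to oxygen: N7-H7 breaks and O2-H7 forms. In the same step N7-C8 rises to a double bond and C6-O2 drops to a single bond. At the saddle point C6, O2, H7, N7, C8 and H8 stand in a ring of six atoms. What comes out is an enol and a carbodiimide: C6 now bears the former H8 and a hydroxyl oxygen, and C8 sits between two nitrogens, double-bonded to each, with one hydrogen on each nitrogen. Electronic energies in the gas phase, barriers from the separated molecules; both levels on geometries from B3LYP-D3(BJ)/def2-SVP. 35.4 kcal/mol at B3LYP-D3(BJ)/def2-SVP, 45.7 kcal/mol at ωB97M-V/def2-TZVP: this step's barrier moves by +10.3 kcal/mol between the two. For that change the class's median is +9.7 kcal/mol over 47 steps computed alike; eight of ten lie between +8.6 kcal/mol and +10.5 kcal/mol; this step lies inside that span. What carries over to a next step computed alike is the barrier at B3LYP-D3(BJ)/def2-SVP plus the class's median, with an allowance of 1.1 kcal/mol, as an estimate of the barrier at ωB97M-V/def2-TZVP: the sum lay that near in eight of ten or more of the steps counted. Left as it stands, this step's 35.4 kcal/mol at B3LYP-D3(BJ)/def2-SVP lies 10.3 kcal/mol from its barrier at ωB97M-V/def2-TZVP; the class's median added gives a sum of 45.1 kcal/mol, 0.6 kcal/mol away: within the allowance. This step is itself among the 47 steps counted.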